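Question: which bonds change in the step `[NH:3]=[NH+:2][NH-:7].CO[CH:6]=[CH2:5]>>CO[C@@H:6]1[NH:7][NH:2][NH:3][CH2:5]1`, and what barrier does it carry? As drawn, from left to right, this step is a 1,3-dipolar cycloaddition of an azimine to an alkene. The methoxy group sits on C6 of the alkene `[CH2:5]=[CH:6]OC`, and C5 at the other end of the double bond bears two hydrogens. The azimine `[NH:3]=[NH+:2][NH-:7]` is a chain of three nitrogens: N3 bears one hydrogen and a double bond to N2, N2 bears one hydrogen and the positive charge, and N7 bears one hydrogen and the negative charge. The new bond N3-C5 forms at the carbon with two hydrogens, and the new bond N7-C6 forms at the carbon with the methoxy group. N3-N2 drops to a single bond, and C5-C6 drops to a single bond. The product `CO[C@H:6]1[CH2:5][NH:3][NH:2][NH:7]1` is a five-membered ring of C5, C6, N7, N2 and N3, with no formal charge on N2 or N7. The structures are the gas-phase ones throughout, and a solvent model is laid on them in single-point calculations; every barrier here is an electronic energy at B3LYP-D3(BJ)/def2-SVP; a barrier is counted from the separated molecules. This step's barrier is 13.3 kcal/mol in the gas phase and 16.8 kcal/mol in a conductor-like polarizable continuum model of acetonitrile, a shift of +3.5 kcal/mol with the change of medium. In the class as counted, 203 steps, the barrier shifts by a median of +4.1 kcal/mol, in eight of ten steps by +1.7 kcal/mol to +6.3 kcal/mol; this step belongs to those counted and lies within that span. Turning to a further step of this class, to get the barrier in the conductor-like model of acetonitrile, add 4.1 kcal/mol to the one in the gas phase, plus or minus 2.4 kcal/mol (so far does the span reach from its median); no error of a continuum model is in that margin, only the spread of the shift; more than half of the median shift is margin here (2.4 kcal/mol of 4.1 kcal/mol): the direction carries to a further step, the size much less so. Worked through for this step, 13.3 kcal/mol plus 4.1 kcal/mol equals 17.4 kcal/mol, and the calculation in the conductor-like model of acetonitrile has 16.8 kcal/mol, so that 0.6 kcal/mol lies between the two, inside the margin; without the 4.1 kcal/mol of the rule the gap is 3.5 kcal/mol.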